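`FC(F)(F)[C:9]([CH2:4][C:1](=[O:7])[O-:8])=[O:5]`

A: Start with the reacting carbon. C4 is a methylene group set between two carbons: C1, the carboxylate carbon with O7 and O8, and C9, the carbonyl carbon with O5. C9 also carries a trifluoromethyl group, and the formal negative charge sits on O8.

B: And the step as drawn?

A: It is `FC(F)(F)[C:9]([CH2:4][C:1](=[O:7])[O-:8])=[O:5]>>[O:7]=[C:1]=[O:8].FC(F)(F)[C:9](=[CH2:4])[O-:5]`.

A: As drawn, from left to right, this step is a loss of carbon dioxide from a beta-keto carboxylate.

B: Which bonds change?

A: C1-C4 breaks, and C1 leaves with its two oxygens as carbon dioxide. O8-C1 rises to a double bond. C4-C9 gains double-bond character, and C9-O5 drops to a single bond, so O5 ends up with the negative charge.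

B: What would one expect from those structures alone?

A: The forecaster reasoned that the trifluoromethyl group would make the carbonyl at C9 a better electron sink. It concluded that the barrier should be accessible.

B: And the energy balance of the step?

A: The forecaster reasoned that the lost carbon-carbon sigma bond would be repaid by the second carbon-oxygen double bond of carbon dioxide and by the carbon-carbon double bond of the enolate. It thought the trifluoromethyl group would stabilise that enolate. It expected the step to run downhill.

B: Then let us have the calculation. How high is the climb?

A: The setting, unless another is named: electronic energy, ωB97M-V/def2-TZVP//B3LYP-D3(BJ)/ma-def2-SVP (with p functions on hydrogen), a conductor-like polarizable continuum model of water, with a barrier measured from the reactant at its lowest located minimum; the geometries were optimised in that medium too. The calculation arrives at a barrier that comes to 15.8 kcal/mol in electronic energy above the reactant at its lowest located minimum at ωB97M-V/def2-TZVP//B3LYP-D3(BJ)/ma-def2-SVP (with p functions on hydrogen) in a conductor-like polarizable continuum model of water. The blind forecast of 20.0 kcal/mol for the barrier in electronic energy above the reactant at its lowest located minimum at ωB97M-V/def2-TZVP//B3LYP-D3(BJ)/ma-def2-SVP (with p functions on hydrogen) in a conductor-like polarizable continuum model of water was 4.2 kcal/mol too high.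

B: Is there another place to start the count?

A: The minimum at the reactant end of the path is a starting point of its own, and counting from it yields a barrier that comes to 15.8 kcal/mol in electronic energy above the minimum at the reactant end of the path at ωB97M-V/def2-TZVP//B3LYP-D3(BJ)/ma-def2-SVP (with p functions on hydrogen) in a conductor-like polarizable continuum model of water.

B: What do other levels make of the same structures?

A: On the geometries optimised at B3LYP-D3(BJ)/ma-def2-SVP (with p functions on hydrogen), the saddle point's and those of the minima on both sides, the barrier in electronic energy above the reactant at its lowest located minimum in a conductor-like polarizable continuum model of water comes to 13.9 kcal/mol at B3LYP-D3(BJ)/ma-def2-SVP (with p functions on hydrogen), 10.6 kcal/mol at B3LYP-D3(BJ)/def2-TZVP, 14.7 kcal/mol at M06-2X/def2-TZVP, 15.1 kcal/mol at ωB97X-D/def2-TZVP and 15.8 kcal/mol at ωB97M-V/def2-TZVP.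

B: And where does the step lead?

A: The step shows a 9.4 kcal/mol reaction energy in electronic energy between the minima at the two ends of the path at ωB97M-V/def2-TZVP//B3LYP-D3(BJ)/ma-def2-SVP (with p functions on hydrogen) in a conductor-like polarizable continuum model of water. It also carries a 10.1 kcal/mol reaction energy in electronic energy between the minima at the two ends of the path at B3LYP-D3(BJ)/ma-def2-SVP (with p functions on hydrogen) in a conductor-like polarizable continuum model of water. The two sides have a 12.0 kcal/mol reaction energy in electronic energy between the separate, relaxed molecules of the two sides at ωB97M-V/def2-TZVP//B3LYP-D3(BJ)/ma-def2-SVP (with p functions on hydrogen) in a conductor-like polarizable continuum model of water. The blind forecast of -8.0 kcal/mol for the reaction energy in electronic energy between the separate, relaxed molecules of the two sides at ωB97M-V/def2-TZVP//B3LYP-D3(BJ)/ma-def2-SVP (with p functions on hydrogen) in a conductor-like polarizable continuum model of water was 20.0 kcal/mol too low.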